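In `COC(=O)O[C:6]1=[CH:7][CH2:4]N(C(C)=O)[CH2:1]1` the ring nitrogen carries an acetyl group and stands between C1 and C4, the two saturated ring carbons. C1 is bonded to C6, which carries the oxygen of the methyl carbonate group, and C4 is bonded to C7, the other end of the ring double bond. The step as drawn is `COC(=O)O[C:6]1=[CH:7][CH2:4]N(C(C)=O)[CH2:1]1>>COC(=O)O[c:6]1[cH:7][cH:4]n(C(C)=O)[cH:1]1.[H][H]`. As drawn, from left to right, this step is a loss of dihydrogen from a five-membered ring (a 1,4-elimination across the ring). The H4-C4 and C1-H1 bonds break and the H4-H1 bond forms, which leaves `COC(=O)Oc1ccn(C(C)=O)c1` and `[H][H]`.

From the structures alone, one would expect two strong carbon-hydrogen bonds to stretch before the new bond gives much back. The forecaster reasoned that the two hydrogens would start apart and would have to be brought together by puckering the ring. The forecaster thought that the acetyl group would draw the nitrogen lone pair into the amide and delay the stabilisation of the new ring along the path. It expected the carbonate oxygen to help only slightly. It expected a barrier above that of the analogous six-membered diene. The forecaster reasoned that losing hydrogen from two saturated carbons would be costly. It expected the gain from the pyrrole ring to compensate only in part with the nitrogen tied up by the acetyl group. It concluded that the step should be uphill in electronic energy.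

Now the height of the saddle point. Throughout, energies are given in electronic energy at ωB97M-V/def2-TZVP//B3LYP-D3(BJ)/def2-SVP in the gas phase and a barrier is counted from the reactant at its lowest located minimum, unless something else is named. The calculation arrives at a 62.4 kcal/mol barrier at ωB97M-V/def2-TZVP//B3LYP-D3(BJ)/def2-SVP in the gas phase, in electronic energy, above the reactant at its lowest located minimum. The blind forecast of 52.0 kcal/mol for the barrier in electronic energy above the reactant at its lowest located minimum at ωB97M-V/def2-TZVP//B3LYP-D3(BJ)/def2-SVP in the gas phase lies 10.4 kcal/mol under the calculated value.

The same saddle point can be quoted in other kinds of energy. The first correction gives a 57.4 kcal/mol barrier at ωB97M-V/def2-TZVP//B3LYP-D3(BJ)/def2-SVP in the gas phase, in electronic energy with zero-point energy, above the reactant at its lowest located minimum. Next comes a 57.0 kcal/mol barrier at ωB97M-V/def2-TZVP//B3LYP-D3(BJ)/def2-SVP in the gas phase, in enthalpy, above the reactant at its lowest located minimum. The saddle point then stands at a 57.9 kcal/mol barrier at ωB97M-V/def2-TZVP//B3LYP-D3(BJ)/def2-SVP in the gas phase, in free energy (harmonic, 1 atm), above the reactant at its lowest located minimum. A different handling of the low modes yields a 57.8 kcal/mol barrier at ωB97M-V/def2-TZVP//B3LYP-D3(BJ)/def2-SVP in the gas phase, in free energy (low modes after Grimme, 1 atm), above the reactant at its lowest located minimum. The standard state of a free energy names the reference to which each species is held: a fixed pressure for a gas, or a fixed concentration for a dissolved species. The other reference yields a 57.9 kcal/mol barrier at ωB97M-V/def2-TZVP//B3LYP-D3(BJ)/def2-SVP in the gas phase, in free energy (harmonic, 1 M), above the reactant at its lowest located minimum. Applied to the low-mode treatment as well, it yields a 57.8 kcal/mol barrier at ωB97M-V/def2-TZVP//B3LYP-D3(BJ)/def2-SVP in the gas phase, in free energy (low modes after Grimme, 1 M), above the reactant at its lowest located minimum.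

The path ends with a 19.2 kcal/mol reaction energy at ωB97M-V/def2-TZVP//B3LYP-D3(BJ)/def2-SVP in the gas phase, in electronic energy, between the minima at the two ends of the path. The same path shows a 17.4 kcal/mol reaction energy at B3LYP-D3(BJ)/def2-SVP in the gas phase, in electronic energy, between the minima at the two ends of the path. The two sides show a 20.4 kcal/mol reaction energy at ωB97M-V/def2-TZVP//B3LYP-D3(BJ)/def2-SVP in the gas phase, in electronic energy, between the separate, relaxed molecules of the two sides. The blind forecast of 6.0 kcal/mol for the reaction energy in electronic energy between the separate, relaxed molecules of the two sides at ωB97M-V/def2-TZVP//B3LYP-D3(BJ)/def2-SVP in the gas phase lies 14.4 kcal/mol under the calculated value.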